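What could the forecaster see, and what could it not? It could see the two sides of the step, the bonds that change, the level, the medium and what was asked. It could see no number of the calculation, neither an energy nor a length. The step as drawn is `C[Se@:9](=[O:4])[C@:2](C)(CCC1CC1)[CH3:8]>>C[Se:9][OH:4].C[C:2](CCC1CC1)=[CH2:8]`. As drawn, from left to right, this step is a selenoxide syn elimination.

What do the structures themselves say? In `C[Se@](=O)C(C)(C)CCC1CC1`, Se9 carries a methyl group, the oxygen O4 and the carbon C2. Besides Se9, C2 bears two methyl groups and a two-carbon chain that ends in a cyclopropyl ring. One of those methyl groups is C8, and H8 is one of its hydrogens. On the right stand `C[Se:9][OH:4]`, with the former H8 on O4, and the alkene `[CH2:8]=[C:2](C)CCC1CC1`, with C2 and C8 joined by a double bond. Reading the drawing, H8-C8 breaks, H8-O4 forms and C2-Se9 breaks, while C8-C2 rises to a double bond and Se9-O4 drops to a single bond.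

What should such a step cost? The forecaster reasoned that C2-Se9 would be somewhat weakened at so substituted a carbon. It reasoned that C8, as a methyl carbon, would offer no stabilisation for carbanion character. It judged that the hydrogen transfer would not be especially favoured electronically. It argued that the cyclic arrangement would keep the geometry tight. From these features it guessed a figure for the barrier.

What should the saddle point look like? The forecaster expected partial bonding throughout the step. It pictured H8 about midway between C8 and O4 at that point. It expected H8-C8 to be stretched there and H8-O4 to be partly made, and it guessed a length for each. It concluded that the transition state would be central, neither clearly early nor clearly late.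

How high is the climb in the calculation? Unless something else is named, an energy here is an electronic energy at ωB97M-V/def2-TZVP on geometries from B3LYP-D3(BJ)/def2-SVP in the gas phase and a barrier is counted from the reactant at its lowest located minimum. The calculation arrives at a barrier of 24.7 kcal/mol in electronic energy above the reactant at its lowest located minimum at ωB97M-V/def2-TZVP//B3LYP-D3(BJ)/def2-SVP in the gas phase. The blind forecast of 21.0 kcal/mol for the barrier in electronic energy above the reactant at its lowest located minimum at ωB97M-V/def2-TZVP//B3LYP-D3(BJ)/def2-SVP in the gas phase was 3.7 kcal/mol too low.

What separates the two sides of the drawing? The balance between them is a reaction energy that comes to 2.4 kcal/mol in electronic energy between the separate, relaxed molecules of the two sides at ωB97M-V/def2-TZVP//B3LYP-D3(BJ)/def2-SVP in the gas phase. The path runs in one stage.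

Where does H8 stand at the saddle point? The reactant has H8-C8 at 1.10 Å at the reactant end of the path. The optimised saddle point has H8-C8 at 1.29 Å at the transition state. The forecast of 1.35 Å for H8-C8 was 0.06 Å too long, which counts as a hit.

What of the bond that H8 is making? The saddle point has H8-O4 at 1.34 Å. The forecast of 1.25 Å for H8-O4 was 0.09 Å too short, which counts as a hit. The path ends with H8-O4 at 0.98 Å at the product end of the path.

The carbon-selenium bond is the remaining one to look at, with C2-Se9 at 2.05 Å at the reactant end of the path and C2-Se9 at 2.58 Å at the transition state. The same saddle point has an angle H8-C8-C2-Se9 of 7° at the transition state.

Where has the charge gone by then? The bond orders are of Wiberg's kind, in the IAO basis and the charges are IAO charges, at B3LYP-D3(BJ)/def2-SVP. The path starts with Se9 with a charge of 1.04 e at the reactant end of the path and reaches Se9 with a charge of 0.65 e at the transition state. On the oxygen, the pair is O4 with a charge of -0.88 e at the reactant end of the path and O4 with a charge of -0.73 e at the transition state. The carbon that held selenium appears as C2 with a charge of -0.07 e at the reactant end of the path and then C2 with a charge of 0.08 e at the transition state.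

How far has each bond come? The saddle point carries a bond order of 0.36 for H8-O4, a bond order of 0.54 for H8-C8 and a bond order of 0.39 for C2-Se9. The bond order of C2-Se9 at the transition state, 0.39, is smaller than that of H8-C8, 0.54. The carbon-carbon bond of the coming alkene stands with a bond order of 1.30 for C8-C2 at the transition state. H8-O4 has made 42% of its change in bond order, and H8-C8 has made 44% of its change in bond order. C2-Se9 has made 51% of its change in bond order. H8-C8 and H8-O4 are about equally far along at the transition state, and along the path H8-C8 and H8-O4 change together. On average the three forming and breaking bonds stand at 46% of their change in bond order at the transition state, with a synchronicity of 0.94 at the transition state.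

On where the saddle point stands between the two ends of the path, the blind forecast that the transition state would be central holds: the transition state is central.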